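What happens to the atoms in `C/[CH:8]=[S+:2]/[O-:5].C=CC(=O)[CH:7]=[CH2:4]>>C=CC(=O)[C@@H:7]1[C@H:8](C)[S:2][O:5][CH2:4]1`, and how high is its barrier?

Two new bonds have to be made, C8-C7 and O5-C4. In the same step, C8-S2 drops to a single bond and C7-C4 drops to a single bond. As drawn, from left to right, this step is a 1,3-dipolar cycloaddition of a sulfine (a thiocarbonyl oxide) to an alkene. This sulfine has two forms, and this step starts from the one with the larger group on carbon across from the oxygen; its barrier and reaction energy count from that form alone.

Now take each molecule in turn. In the sulfine, C8 carries a methyl group and one hydrogen and is doubly bonded to S2. S2 bears the formal positive charge, and O5, attached to S2 alone, bears the formal negative charge. The other molecule is a ketone with a vinyl group on each side of its carbonyl carbon. One of these vinyl groups supplies the reacting pair: C7 is bonded to the carbonyl carbon and carries one hydrogen, and C4 is the methylene end. The product has a neutral ring of five atoms, running C7, C8, S2, O5, C4. The methyl group stands on this ring at C8, and the carbonyl group with its vinyl group stands on it at C7. Both C7 and C8 are stereocentres as drawn. The transition state is endo, with the ketone's carbonyl group s-cis to the reacting C7-C4 double bond.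

Barriers are told in electronic energy, at B3LYP-D3(BJ)/def2-SVP; barriers are heights above the separated molecules; no structure was relaxed in a solvent model: each such model acts on the gas-phase geometries as they are. In the gas phase this step's barrier is 2.2 kcal/mol; in a conductor-like polarizable continuum model of acetonitrile it is 4.5 kcal/mol: a change of +2.3 kcal/mol. Looking at all 492 counted steps of this class, the same change of medium shifts the barrier by +2.5 kcal/mol in the median, and by +1.2 kcal/mol to +3.6 kcal/mol in eight of ten; this step, itself counted, lies within that span. With a further step of the class in view, the barrier in the conductor-like model of acetonitrile is estimated as the one in the gas phase plus 2.5 kcal/mol; the margin on that is 1.3 kcal/mol, the span's greatest distance from the median; such a margin leaves the continuum model's own error aside; with 1.3 kcal/mol of margin on 2.5 kcal/mol, eight cases of ten share the sign of the shift, while its size runs from +1.2 kcal/mol to +3.6 kcal/mol. Carried out on this step, the rule gives 2.2 kcal/mol plus 2.5 kcal/mol, that is 4.7 kcal/mol, and the calculation in the conductor-like model of acetonitrile has 4.5 kcal/mol; the gap, 0.2 kcal/mol, lies inside the margin; had nothing been added, 2.3 kcal/mol would lie between the two. Oxidised sulfur needs a larger basis than def2-SVP. This step's gas-phase barrier is better taken from ωB97M-V/def2-TZVP, which on the same geometries gives 13.3 kcal/mol.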